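The bonds to be made and broken are named by the atom labels of the reaction as drawn: `O=c1o[c:8](-c2ccccc2)[cH:7][cH:6][cH:2]1.CS[C:5]#[CH:4]>>CS[C:5]1=[CH:4][C@@:8]2(c3ccccc3)OC(=O)[C@@H:2]1[CH:6]=[CH:7]2`. The step drawn here, read from left to right, is a Diels-Alder reaction of a 2-pyrone with an alkyne. Two bonds have to be made, C2-C5 and C8-C4, and the drawn structures show none that has to be broken. Four other bonds change their order.

The pyrone, `O=c1[cH:2][cH:6][cH:7][c:8](-c2ccccc2)o1`, is a six-membered ring of five carbon atoms and one oxygen atom. The ring oxygen is bonded to the unlabelled carbonyl carbon and to C8. C8 bears a phenyl group and is bonded to C7. C7 and C6 each bear one hydrogen, and so does C2, which is bonded to C6 and to the carbonyl carbon. Written with localised bonds, the ring has its carbon-carbon double bonds at C2-C6 and C7-C8, with C6-C7 as the single bond between them. The alkyne, `[CH:4]#[C:5]SC`, is terminal: C5 bears a methylsulfanyl group through sulfur, C4 bears one hydrogen, and C5-C4 is the triple bond.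

C5 bonds to C2, and C4 bonds to C8. C2-C6 drops to a single bond, C7-C8 drops to a single bond, C6-C7 rises to a double bond, and C5-C4 drops to a double bond. The product, `CS[C:5]1=[CH:4][C@:8]2(c3ccccc3)[CH:7]=[CH:6][C@H:2]1C(=O)O2`, is bicyclic: a new all-carbon six-membered ring runs through C2, C5, C4, C8, C7 and C6, and the carbonyl carbon and the ring oxygen span C2 and C8 as an ester bridge. C2 now bears a hydrogen and the carbonyl carbon; C8 bears the phenyl group and the ring oxygen. Both are drawn as stereocentres.

Geometries from B3LYP-D3(BJ)/def2-SVP; on them electronic energies in the gas phase, barriers from the separated molecules. At B3LYP-D3(BJ)/def2-SVP this step's barrier is 19.4 kcal/mol, at B3LYP-D3(BJ)/def2-TZVP 23.0 kcal/mol: a move by +3.6 kcal/mol. The 77 steps of its class computed alike show +3.7 kcal/mol in the median for that change, eight of ten between +3.1 kcal/mol and +4.6 kcal/mol: this step lies inside that span. What to allow for on a next step of this class computed alike: 0.9 kcal/mol around the barrier at B3LYP-D3(BJ)/def2-SVP with the class's median added, as in eight of ten or more of these steps. This step's own sum, 23.1 kcal/mol, misses its barrier at B3LYP-D3(BJ)/def2-TZVP by 0.1 kcal/mol: within the allowance; without the median added the miss is 3.6 kcal/mol; this step is one of the 77 steps counted.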